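The cyclobutyl member: `C1CC([NH2+:5][BH3-:4])C1.C[N:2]=[CH2:9]>>C1CC([NH:5][BH2:4])C1.C[NH:2][CH3:9]`

The 4-fluorophenyl member: `Fc1ccc([NH2+:5][BH3-:4])cc1.C[N:2]=[CH2:9]>>Fc1ccc([NH:5][BH2:4])cc1.C[NH:2][CH3:9]`

One class holds both reactions shown: taken from left to right as drawn, either one is a transfer of two hydrogens from an amine borane to an imine.

Same in both members: the imine on the left-hand side, with a methyl group on N2 and a methylene end at C9, and dimethylamine on the right-hand side, where N2 carries the former H5 and C9 carries the former H4. The other left-hand molecule is the amine borane. Its N5 carries H5 and has a formal plus charge; its B4 carries H4 and has a formal minus charge. The other right-hand molecule is the neutral aminoborane, with N5 bonded to B4, one hydrogen left on N5 and two on B4.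

Bonds the right-hand side has and the left-hand side lacks: H5-N2 and H4-C9. Bonds gone: H5-N5 and B4-H4. C9-N2 drops to a single bond.

The one change between members is the group on N5: a four-membered carbon ring in the cyclobutyl member, a benzene ring bearing fluorine in the 4-fluorophenyl member. On both sides of each reaction, that group is bonded directly to N5, an atom whose bonds change. The fluorine stands para to the ring carbon on N5, away from every atom whose bonds change.

Which member has the lower, that is the more negative, reaction energy is said only for differences above 1.0 kcal/mol; the reaction energies compared are electronic ones, from the single level B3LYP-D3(BJ)/def2-SVP; either member's reaction energy is a difference between the separate, relaxed molecules of the two sides: right-hand side less left-hand side; structures are not part of the comparison: reactants and products are the gas-phase ones in both media.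

The reaction energies in the gas phase are -30.1 kcal/mol (the cyclobutyl member) and -35.1 kcal/mol (the 4-fluorophenyl member): a difference of 5.0 kcal/mol, and the 4-fluorophenyl member lies lower.

In a conductor-like polarizable continuum model of acetonitrile, -20.7 kcal/mol is computed as the reaction energy of the cyclobutyl member, -25.5 kcal/mol as that of the 4-fluorophenyl member; the difference comes to 4.8 kcal/mol, and the lower value belongs to the 4-fluorophenyl member.

Run the 4-fluorophenyl member's reaction forwards and the cyclobutyl member's backwards, on paper: the energy of that exchange is the 4-fluorophenyl member's reaction energy less the cyclobutyl member's.

The step from the gas phase to the conductor-like model of acetonitrile changes the reaction energy of the cyclobutyl member by +9.4 kcal/mol and that of the 4-fluorophenyl member by +9.6 kcal/mol: the difference goes from -5.0 kcal/mol to -4.8 kcal/mol, a change of 0.2 kcal/mol.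

The count for this class covers 151 pairs built from 125 reactions: the median shift of a reaction energy is 10.8 kcal/mol in size, the median change of a difference 0.5 kcal/mol; eight in ten differences change by 1.1 kcal/mol or less; of 95 pairs with a lower member in the gas phase, that member is still the lower in the conductor-like model of acetonitrile in 91, the other one in none, and the call is too close in 4; this pair was itself counted.

If the pair is a new one of this class, the difference in the gas phase is kept as the estimate in the conductor-like model of acetonitrile, with 1.1 kcal/mol either way covering eight cases out of ten; of the 95 ranked pairs the ranking survives in 91; one reaction energy alone shifts by 10.8 kcal/mol in the median, at least double the 0.5 kcal/mol of a difference; what is measured is the change of medium, not the error of the continuum model.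

For this pair the rule is off by 0.2 kcal/mol, a miss within the 1.1 kcal/mol that covers eight pairs in ten; the 4-fluorophenyl member stays the lower member, in the gas phase and in the conductor-like model of acetonitrile.

How often such an estimate holds was counted on some computed cases of the class; for further cases it may hold less often.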